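`COC(=O)[C:7]1=[C:4](c2ncco2)[C@H:5]2[CH:10]=[CH:11][C@@H:8]1[CH2:2][CH2:9]2`

The bonds that have to be broken are C5-C9 and C8-C2, in the reaction as drawn: `COC(=O)[C:7]1=[C:4](c2ncco2)[C@H:5]2[CH:10]=[CH:11][C@@H:8]1[CH2:2][CH2:9]2>>COC(=O)[c:7]1[c:4](-c2ncco2)[cH:5][cH:10][cH:11][cH:8]1.[CH2:2]=[CH2:9]`. The step drawn here, read from left to right, is a retro-Diels-Alder loss of an alkene from a bicyclooctadiene to an arene. No pair of atoms that is unbonded in the reactant is joined in the products. The reactant is a single bicyclic molecule, in which three two-carbon bridges span the bridgehead carbons C5 and C8: C4-C7, C10-C11 and C2-C9. Each bond that breaks runs from a bridgehead carbon to a methylene carbon of the saturated bridge. C4 and C7 are joined by a double bond; C4 bears an oxazole ring, attached through that ring's carbon between nitrogen and oxygen, and C7 bears the methyl ester group. C10 and C11, also doubly bonded to each other, carry one hydrogen each, as do C5 and C8. C2 and C9 are methylene carbons. Two molecules stand on the product side. One is ethene, made of C2 and C9: C2-C9 rises to a double bond. The other is a methyl benzoate with the oxazole ring on the neighbouring ring carbon, and its benzene ring is made of the six remaining carbons of the frame. C5-C4, C5-C10, C7-C8 and C8-C11, drawn single in the reactant, gain double-bond character in that ring. C4-C7 and C10-C11, drawn double in the reactant, are ring bonds of the arene as well. Energies, geometries and harmonic frequencies alike come from B3LYP-D3(BJ)/def2-SVP, gas phase; throughout this class one molecule becomes two; for both reaction energies the reactant side's energy is taken off the product side's: a difference between the separate, relaxed molecules of the two sides; 298.15 K, every species an ideal gas at 1 atm. For this step the calculation gives a reaction energy of 2.3 kcal/mol in electronic energy and of -14.1 kcal/mol in free energy: its correction is -16.4 kcal/mol. By itself the entropy term is -13.2 kcal/mol: each of the two products has translation and rotation of its own, where the one reactant had a single share; beside the entropy term stands -3.2 kcal/mol of zero-point energy and thermal enthalpy. For the 8,144 computed steps of whatever class in which one molecule becomes two, the largest with 24 non-hydrogen atoms, the median correction is -15.1 kcal/mol, four in five from -17.1 kcal/mol to -13.3 kcal/mol; for a step whose class is not counted, that gives: electronic reaction energy less 15.1 kcal/mol, margin 2.0 kcal/mol. The margin is too narrow for some kinds of splitting, though, which take off about 18 kcal/mol. In this one class 149 steps are counted: median correction -16.5 kcal/mol, four fifths of them between -17.0 kcal/mol and -15.8 kcal/mol; this step lies inside that range. The finer rule puts the reaction energy in free energy of a further step of the class at its electronic reaction energy less 16.5 kcal/mol, margin 0.7 kcal/mol, as far as that range reaches from the median; both margins are on the correction between the two kinds of energy, neither on the level's own error. Here the rule by the count of molecules yields -12.8 kcal/mol and the calculation -14.1 kcal/mol: a gap of 1.3 kcal/mol, inside that rule's margin of 2.0 kcal/mol. By the class's rule the estimate is 2.3 kcal/mol less 16.5 kcal/mol, or -14.2 kcal/mol: a gap of 0.1 kcal/mol to the computed -14.1 kcal/mol, inside that rule's margin of 0.7 kcal/mol; the nearer estimate is the class's.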